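`C[C:8]#[CH:7].CCC[S:4][OH:5]`

One group changes and nothing else: the propyl group on S4 of `CCCSO` is replaced by a cyclopropyl group in `OSC1CC1`. The alkyne `C#CC` stays the same in both. The propyl group is an open chain of three carbons; the cyclopropyl group closes three carbons into a ring.

Let us write both reactions on the board, the propyl member as `C[C:8]#[CH:7].CCC[S:4][OH:5]>>CCC[S@@:4](/[CH:7]=[CH:8]/C)=[O:5]` and the cyclopropyl member as `C[C:8]#[CH:7].C1CC1[S:4][OH:5]>>C/[CH:8]=[CH:7]/[S@:4](C1CC1)=[O:5]`. We read the labels off the drawing. C7 is the terminal carbon of the alkyne, C8 carries the methyl group, and H5 is bonded to O5. C7-S4 forms, C8-H5 forms and O5-H5 breaks, all in the same step. C8-C7 is drawn triple on the left and double on the right, and S4-O5 goes from single to double.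

The varied group stands directly on S4, an atom that gains a bond. S4 is also bonded to O5, the atom that gives up H5.

What does exchanging the chain for the ring do to the barrier? Does it alter C7-S4, the bond forming at that very atom? Does it alter O5-H5, next door? And what of C8-H5, at the alkyne end of the hydrogen's path?

We start with the barrier. Here the level is ωB97M-V/def2-TZVP//B3LYP-D3(BJ)/def2-SVP in the gas phase, energies are told in electronic energy and a barrier is measured from the separated molecules, save where something else is named. For this pair, from the cyclopropyl member to the propyl member the barrier in electronic energy above the separated molecules at ωB97M-V/def2-TZVP//B3LYP-D3(BJ)/def2-SVP in the gas phase goes down by 1.8 kcal/mol, from 19.0 kcal/mol to 17.2 kcal/mol.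

Now we go to the transition state of each member. The bond orders are of Wiberg's kind, in the IAO basis, at B3LYP-D3(BJ)/def2-SVP. We take C7-S4 at the substituted atom, then O5-H5 on its neighbour, then C8-H5, and then ask how evenly the three change. Setting the two structures next to each other on the board, the two members are about the same in the C8-H5 distance, the C7-S4 distance, the O5-H5 distance, the mean share of their change in bond order that the three forming and breaking bonds have made and the synchronicity, all at the transition state.

Now the hydrogen itself. H5 leaves O5 and arrives at C8 in the same step. Which of those two bonds has come further in the propyl member? O5-H5 and C8-H5 are about equally far along at the transition state of the propyl member. And in the cyclopropyl member? O5-H5 and C8-H5 are about equally far along at the transition state of the cyclopropyl member.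

Where does each path end? The products are `C/C=C/[S@@](=O)CCC` and `C/C=C/[S@@](=O)C1CC1`. Setting products against reactants, the reaction energy in electronic energy between the separate, relaxed molecules of the two sides at ωB97M-V/def2-TZVP//B3LYP-D3(BJ)/def2-SVP in the gas phase for the cyclopropyl member, -29.3 kcal/mol, and that for the propyl member, -29.7 kcal/mol, are about the same.

Finally, how does the pair of barriers look at the level used for the geometries? The barrier in electronic energy above the separated molecules at B3LYP-D3(BJ)/def2-SVP in the gas phase for the cyclopropyl member, 11.8 kcal/mol, and that for the propyl member, 11.8 kcal/mol, are about the same.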